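Which groups sit on the reacting atoms in the reaction `Clc1ccccc1[S@:8]([S:2][CH3:6])=[O:7]>>[CH2:6]=[S:2].Clc1ccccc1[S:8][OH:7]`? S8 carries O7, S2 and an aryl ring with a chlorine on the carbon next to the one bonded to S8. S2 links S8 to the methyl carbon C6, and H6 is one of the three hydrogens on C6.

The step drawn here, read from left to right, is a syn elimination of a thiosulfinate over five centres, giving a thiocarbonyl compound and a sulfenic acid.

What is each molecule? The reactant `[CH3:6][S:2][S@:8](=[O:7])c1ccccc1Cl` is the thiosulfinate, with S8 drawn as a stereocentre. The product `[CH2:6]=[S:2]` is thioformaldehyde, in which C6 is a methylene end bearing two hydrogens. The product `[OH:7][S:8]c1ccccc1Cl` is the sulfenic acid, in which S8 is bonded to O7 and O7 to the former H6.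

Which bonds change? H6 passes from C6 to O7: H6-C6 breaks and H6-O7 forms. S2-S8 breaks, which parts the two sulfur atoms. C6-S2 rises to a double bond, and S8-O7 drops to a single bond.

What shape do the reacting atoms take? At the saddle point C6, S2, S8, O7 and H6 form a ring of five atoms.

No structure was relaxed in a solvent model: each such model acts on the gas-phase geometries as they are; barriers are heights above the reactant at its lowest located minimum; the level is B3LYP-D3(BJ)/def2-SVP throughout, and the kind of energy is electronic.

From a conductor-like polarizable continuum model of acetonitrile to the SMD (solvation model based on density) continuum model of acetonitrile this step's barrier goes from 18.6 kcal/mol to 18.1 kcal/mol, a shift of -0.5 kcal/mol with the change of model.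

In the class as counted, 89 steps, the barrier shifts by a median of -0.5 kcal/mol, in eight of ten steps by -0.7 kcal/mol to -0.3 kcal/mol; this step is one of the counted; it lies within that span.

Should a further step of the class come up, to get the barrier in the SMD model of acetonitrile, take 0.5 kcal/mol off the one in the conductor-like model of acetonitrile, the margin being 0.2 kcal/mol, the farthest that the span runs from its median; the margin tells how well the one model's barrier can stand in for the other's, nothing on either model's accuracy.

For the step at hand, 18.6 kcal/mol less 0.5 kcal/mol gives 18.1 kcal/mol, the very value computed in the SMD model of acetonitrile, to the tenth; without the 0.5 kcal/mol of the rule the gap is 0.5 kcal/mol. A basis as small as def2-SVP describes oxidised sulfur poorly. On the same geometries the more reliable ωB97M-V/def2-TZVP puts this step's gas-phase barrier 10.9 kcal/mol higher than B3LYP-D3(BJ)/def2-SVP does.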